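How far along its path does the saddle point of this step lie, and where does that put it among steps of the same class?

Let us begin with the drawing and see what stands on each reacting atom: `c1ccc([C@H:2]([CH:6]=[CH2:7])[O:8][C:1]#[N:5])cc1>>c1ccc(/[CH:2]=[CH:6]/[CH2:7][N:5]=[C:1]=[O:8])cc1`. On the left, C2 is a stereocentre that carries a phenyl group, one hydrogen, the oxygen O8 and the vinyl group made up of C6 and C7. C6 carries one hydrogen, and C7 is a methylene end with two hydrogens. O8 links C2 to C1, and C1 carries only O8 and its triple bond to N5; these two atoms are the cyano group, with N5 at the end of the chain. Hydrogens aside, the phenyl group is the one group on the reacting atoms, and it stands on C2, the carbon that holds the oxygen.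

On the right, the same atoms stand in another sequence. The phenyl group sits on C2, which is now joined to C6 by a double bond drawn trans. C7 is a methylene group between C6 and N5, and N5, C1 and O8 make up the isocyanate group at the end of the chain. The drawing has no stereocentre at C2 on this side.

The step drawn here, read from left to right, is a [3,3]-sigmatropic rearrangement of an allylic cyanate or thiocyanate to an isocyanate or isothiocyanate.

Now read the bonds off the drawing. N5-C7 forms: the nitrogen at one end of the chain joins the methylene end at the other. O8-C2 breaks: the oxygen parts from the carbon that bears the phenyl group. These are the two bonds made and lost, and the other four change in order only. C1-O8 rises to a double bond, and N5-C1 goes from a triple bond to a double bond. C2-C6 rises to a double bond, and C6-C7 drops to a single bond. The phenyl group and the hydrogens keep their bonds throughout. At the saddle point the reacting atoms form a ring of six atoms: N5, C1, O8, C2, C6 and C7.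

A bond's progress is the share made of its change in Wiberg bond order from end to end of the path; the energies, electronic, in the gas phase, at B3LYP-D3(BJ)/def2-SVP, count from the minimum at the reactant end of the path.

This step's barrier is 9.2 kcal/mol and its reaction energy -34.5 kcal/mol.

The saddle point has N5-C7 at 2.68 Å (bond order 0.10) and O8-C2 at 2.00 Å (bond order 0.36).

There the two forming and breaking bonds have come 34% of their way on the mean; in its class, 162 steps computed alike, the median is 38% and eight of ten lie between 34% and 41%: this step lies at the lower edge of that span, within a point of its end.

Halved at the median of their reaction energies, -29.8 kcal/mol, these steps show a median of 36% at the saddle points of the more downhill half and of 40% in the other half: in this class the bonds have come less far at the saddle points of the more downhill steps; this step is of the more downhill half.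

The 87 classes computed alike, cut in three by their median reaction energies: in the most downhill third (-107.9 kcal/mol to -31.5 kcal/mol) the classes' saddle points lie at a median of 27%, in the middle third at 39%, in the third at the uphill end (-9.5 kcal/mol to +39.7 kcal/mol) at 51%; this step's class, at -29.8 kcal/mol, is of the middle third; for related steps textbooks know this direction, the more downhill the earlier the saddle point, as the Hammond postulate.

Eight of ten or more of the steps of this step's class keep within 4 points of its median; allow for as much on a next step of the class; less far the more downhill that next step is. For steps of this kind the more reliable ωB97M-V/def2-TZVP puts the reaction energy about 6 kcal/mol higher than B3LYP-D3(BJ)/def2-SVP does, which would make it about -28 kcal/mol for this step. ωB97M-V/def2-TZVP also gives this step a barrier of 14.7 kcal/mol. At ωB97M-V/def2-TZVP the median reaction energy for this step's class would be about -24 kcal/mol in place of -29.8 kcal/mol.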